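`[CoH:5]<-1(<-[P:4](C)(C)C)(<-[CH:1](=[CH2:2]1)Cn1c(n2c(nc(C)c2cn1)CCC)=S)(<-[C-]#[O+])<-[C-]#[O+]`

The fused heterocycle stays the same on both sides of the step, with its thione, propyl and methyl groups and the methylene group that ties it to C1. The step reads as follows: `[CoH:5]<-1(<-[P:4](C)(C)C)(<-[CH:1](=[CH2:2]1)Cn1c(n2c(nc(C)c2cn1)CCC)=S)(<-[C-]#[O+])<-[C-]#[O+]>>[Co:5](<-[C-]#[O+])(<-[C-]#[O+])(<-[P:4](C)(C)C)[C@@H:1](Cn1ncc2c(nc(n2c1=S)CCC)C)[CH3:2]`

An arrow marks a ligand atom that lends electrons to the metal, and arrows from neighbouring carbons stand together for one side-on hold. The step is a hydride shift from cobalt to the end carbon of a bound alkene. The ligands on Co5 at the start include trimethylphosphine and two carbon monoxide ligands, and H5 and the alkene C1-C2 complete the set on the metal. After the step C1 is bonded to Co5 and C2 has become a methyl group. C2-H5 forms while Co5-H5 and Co5-C2 turn into an agostic contact. It is not drawn, but at the end H5 and C2 are still held by Co5, an agostic contact. OrbMol v2 (a neural network potential) gave geometries and energies; OrbMol v2 approximates ωB97M-V/def2-TZVPD, and a small network taught at this level on like steps corrected energies and geometries alike. All three points were calculated as singlets.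

The forecaster was given the drawing, the kind of step, the method and a note on the starting form, and no number. The forecaster read the start as a saturated cobalt centre with H5 opposite the phosphine and the alkene lying among the carbon monoxide ligands, held by back-donation but with C2 out of reach of H5. It reasoned that the alkene had to turn upright first, and that giving up part of the back-donation belonged to the cost of the climb. It judged that the strong donor phosphine opposite H5 polarised the Co5-H5 bond and helped the hydrogen move, while also enriching the metal and holding the alkene tighter. It expected delivery of H5 to the terminal C2 to leave the metal on the substituted C1, pressing that branched carbon and its heterocyclic arm against the phosphine and carbonyls, and it settled on a middling barrier, as hydrogen migration on cobalt tends to be easy. It reasoned that the product, an unsaturated alkyl helped only in part by a weak agostic contact from the new methyl group, lay slightly uphill. It pictured the saddle point as hydride-like but advanced, with the Co5-H5 bond only modestly stretched and C2-H5 still long.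

How much does the step cost? Numbers mean gas-phase electronic energy, counted from the first minimum. This step has an 8.7 kcal/mol barrier. One starting conformer stands behind the barrier. The guess for the barrier, 13.0 kcal/mol, proved 4.3 kcal/mol too high. The end lies 1.0 kcal/mol above the start, which leaves 7.7 kcal/mol for the reverse step. The guess for end minus start, 3.0 kcal/mol, proved 2.0 kcal/mol too high. The electronic energies hold no zero-point energy, and a hydrogen moves in this step.

At the start the alkene lies across the line from Co5 to H5, so its turn is part of the climb. On Co5, P4 starts opposite H5, and at the end it stands beside H5. Where does the moving hydrogen sit along the way? C2-H5 is 1.65 Å at the saddle and 1.16 Å after the step. The forecast of 1.62 Å for C2-H5 in the transition structure turned out 0.03 Å too short. Before the step Co5-H5 is 1.46 Å, at the saddle point 1.49 Å, after the step 1.76 Å. The guess of 1.53 Å for Co5-H5 in the transition state lay 0.04 Å too long. At the saddle point Co5-C2 comes to 2.11 Å; it is 2.06 Å before the step and 2.21 Å after the step, and before the step C1-C2 is 1.40 Å, at the saddle point 1.40 Å, after the step 1.50 Å. Co5-C1 moves from 2.07 Å in the transition state to 1.95 Å after the step, and Co5-P4 goes from 2.22 Å before the step to 2.18 Å in the transition state and to 2.20 Å after the step. The angle C1-Co5-H5 measures 89° in the transition structure, and the angle Co5-H5-C2 is 84° at the saddle. One arrangement of the ligands was computed, and no other reactive group of the molecule was examined. Which carbon ends on cobalt was set by the drawing and not found by the calculation.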